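A: Start with the drawings. In `C[C:7](=O)[O:9]/[CH:3]=[CH:5]\[C:8](=[O:1])COC(C)=O` and in `C[C:7](=O)[O:9]/[CH:3]=[CH:5]\[C:8](=[O:1])c1ccccn1` the acetyl carbon C7 sits on the oxygen O9, O9 sits on C3, and C3 and C5 link it to the carbonyl carbon C8, which carries O1. The one change is the group on C8: acetoxymethyl in the one member, 2-pyridyl in the other.

B: What happens to the reacting atoms?

A: O1-C7 forms and O9-C7 breaks. As drawn, O1-C8 drops to a single bond, C8-C5 rises to a double bond, C5-C3 drops to a single bond and C3-O9 rises to a double bond. No bond forms or breaks at C8. The varied group stands on that atom, next to O1, the atom that takes up C7.

B: What did the blind forecaster make of that group?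

A: The forecaster pictured O1 passing electron density to C7 as O9-C7 loosened. It reasoned that positive character would gather at C8 and O1. It reasoned that a group able to spread that character by conjugation should lower the barrier. The forecaster expected the 2-pyridyl ring to conjugate with C8. The forecaster expected the acetoxymethyl group to pull electron density away inductively and to offer no such relief. The forecaster concluded that the 2-pyridyl member would have the lower barrier, and it guessed the size of the gap as well. Barriers are counted from the reactant at its lowest located minimum; unless something else is named they are given in electronic energy, in the gas phase, at ωB97M-V/def2-TZVP//B3LYP-D3(BJ)/def2-SVP. The blind forecast that the 2-pyridyl member would have the lower barrier holds: the barrier in electronic energy above the reactant at its lowest located minimum at ωB97M-V/def2-TZVP//B3LYP-D3(BJ)/def2-SVP in the gas phase for the acetoxymethyl member, 18.8 kcal/mol, is higher than that for the 2-pyridyl member, 17.4 kcal/mol. On the size of the gap, the blind forecast of 2.5 kcal/mol for the gap by which the 2-pyridyl member would lie below the other, both barriers taken in electronic energy above the reactant at its lowest located minimum at ωB97M-V/def2-TZVP//B3LYP-D3(BJ)/def2-SVP in the gas phase, came out 1.1 kcal/mol too large, which counts as a hit.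

B: So what does the change on C8 do, from one member to the other?

A: In the calculation, the barrier in electronic energy above the reactant at its lowest located minimum at ωB97M-V/def2-TZVP//B3LYP-D3(BJ)/def2-SVP in the gas phase of the acetoxymethyl member lies 1.4 kcal/mol above that of the 2-pyridyl member.

B: Now the saddle points. Take the bond that forms at O1, next to the varied group. What does O1-C7 look like in each member?

A: The bond orders are of Wiberg's kind, in the IAO basis, at B3LYP-D3(BJ)/def2-SVP. The two members are about the same in the O1-C7 distance, the mean share of their change in bond order that the two forming and breaking bonds have made and the synchronicity, all at the transition state.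

B: And the bond that breaks, O9-C7?

A: O9-C7 at the transition state of the acetoxymethyl member, 1.81 Å, is longer than that bond at the transition state of the 2-pyridyl member, 1.77 Å.

B: How do the two bonds stand within each member?

A: O9-C7 at the transition state of the acetoxymethyl member, 1.81 Å, is longer than O1-C7, 1.76 Å. O1-C7 at the transition state of the 2-pyridyl member, 1.76 Å, and O9-C7, 1.77 Å, are about the same. Along the path, the transition state is central in both members.

B: Where does the step end?

A: The reaction energy in electronic energy between the separate, relaxed molecules of the two sides at ωB97M-V/def2-TZVP//B3LYP-D3(BJ)/def2-SVP in the gas phase for the 2-pyridyl member, 3.1 kcal/mol, and that for the acetoxymethyl member, 2.6 kcal/mol, are about the same.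

B: Last, what of the two barriers at the level that gave the geometries?

A: The barrier in electronic energy above the reactant at its lowest located minimum at B3LYP-D3(BJ)/def2-SVP in the gas phase for the acetoxymethyl member, 17.3 kcal/mol, is higher than that for the 2-pyridyl member, 14.4 kcal/mol.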